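`C[C:2]#[N+:7][N-:9]/[C:6](C)=[N:5]/c1ccc(Cl)cc1`

As drawn, a methyl group sits on C2 and another on C6, while N5 bears a chlorophenyl group with its chlorine para to N5, in the step `C[C:2]#[N+:7][N-:9]/[C:6](C)=[N:5]/c1ccc(Cl)cc1>>C[c:2]1[n:7][n:9][c:6](C)[n:5]1-c1ccc(Cl)cc1`. The step drawn here, read from left to right, is a ring closure of an N-imidoyl nitrile imine to a 4H-1,2,4-triazole. The reactant, `C[C:2]#[N+:7][N-:9]/[C:6](C)=[N:5]/c1ccc(Cl)cc1`, holds an open chain that runs C2, N7, N9, C6, N5, with C2 and N5 as its two ends. In this chain C2-N7 is drawn as a triple bond, N9-C6 as a single bond and C6-N5 as a double bond. N7 carries a formal positive charge and N9 a formal negative charge, and the molecule as a whole is neutral. The product, `C[c:2]1[n:7][n:9][c:6](C)[n:5]1-c1ccc(Cl)cc1`, is a five-membered ring made up of these five atoms, and it is drawn with no formal charges. The one new bond is C2-N5, which joins the two ends of the chain and closes the ring. No bond is lost outright. In a drawing of the ring with localised double bonds, C2-N7 drops to a double bond, N9-C6 rises to a double bond, and C6-N5 drops to a single bond. C2 has two neighbours on the reactant side and three on the product side. N5 has two neighbours on the reactant side and three on the product side, all joined by single bonds. A single level serves throughout, B3LYP-D3(BJ)/def2-SVP in the gas phase, for geometries and harmonic frequencies too; the class is one in which one molecule becomes another; each reaction energy is the difference between the reactant and the product, each at its lowest located minimum: what the product side has, less what the reactant side has; 298.15 K, every species an ideal gas at 1 atm. This step has an electronic reaction energy of -50.8 kcal/mol; in free energy it stands at -46.2 kcal/mol: a correction of +4.6 kcal/mol. Zero-point energy and thermal enthalpy give +1.2 kcal/mol of the correction, the entropy term +3.4 kcal/mol. Whatever the class, over 14,077 computed steps in which one molecule becomes another, the largest with 26 non-hydrogen atoms, the median of the corrections is 0.0 kcal/mol and four in five fall between -1.7 kcal/mol and +2.8 kcal/mol; for a step whose class is not counted, that gives: the electronic reaction energy as it stands, margin 2.8 kcal/mol. In this one class 33 steps are counted: median correction +4.6 kcal/mol, four fifths of them between +4.1 kcal/mol and +6.1 kcal/mol; this step lies inside that range. With the class known, add 4.6 kcal/mol to a further step's electronic reaction energy to get the one in free energy, with a margin of 1.5 kcal/mol (how far that range reaches from its median); neither margin says how accurate a reaction energy is at this level: each measures the spread of the correction. On this step the coarser rule adds nothing: -50.8 kcal/mol against -46.2 kcal/mol computed, 4.6 kcal/mol apart, outside the coarser rule's margin of 2.8 kcal/mol. With the class's median, -50.8 kcal/mol plus 4.6 kcal/mol, the estimate for this step, -46.2 kcal/mol, meets the computed value to the tenth; on this step the class's rule is the closer of the two. With the geometries unchanged, a better level, ωB97M-V/def2-TZVP, gives this step an electronic reaction energy of -58.0 kcal/mol.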